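The forecaster had the drawn structures and the list of bonds that change, and it saw no number from the calculation: no energy, no distance, no orbital. The reaction on the page is `CC(=O)/[CH:6]=[N+:9](\C)[CH2-:1].C[C:5](C=O)=[CH2:2]>>CC(=O)[C@H:6]1[N:9](C)[CH2:1][CH2:2][C@@:5]1(C)C=O`.

As drawn, from left to right, this step is a 1,3-dipolar cycloaddition of an azomethine ylide to an alkene.

Partner A is `[CH2-:1]/[N+:9](C)=[CH:6]/C(C)=O`, which bears C1, C6 and N9, and partner B is `[CH2:2]=[C:5](C)C=O`, which bears C2 and C5. Read from the drawing, C1 is a bare methylene carbon with the formal negative charge. It is bonded to N9, which carries the formal positive charge and a methyl group. C6 is double-bonded to N9 and bears an acetyl group and one hydrogen. On partner B, C2 is the unsubstituted end of the carbon-carbon double bond, and C5 carries a methyl group and the formyl group. Two bonds form, C1-C2 and C6-C5, and the C5-C2 and C6-N9 double bonds drop to single bonds. The product is a five-membered ring with one nitrogen in it.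

The forecaster reasoned that the two ends of partner A would behave very differently. The forecaster thought C1 would carry the most negative charge. The forecaster argued that the acetyl group would pull charge away from C6 and leave that end less nucleophilic. The forecaster judged C2 to be the open electrophilic end of partner B. To the forecaster the natural pairing was C1 with C2, and that bond should be the shorter of the two at the transition state. The C6-C5 contact should stay clearly longer, since both of its carbons carry substituents and C6 was thought to be the weaker end. The forecaster expected the charge-driven first bond to keep the barrier down, and it expected some added cost from the acetyl stabilization and the new quaternary centre. The forecaster concluded that the forming bonds would still be long at the transition state and the ylide little changed, which would put that point early on the path.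

The path in the calculation is the endo one, with the formyl group as the reference group. Start with the geometry of the saddle point. The optimised structure has C1-C2 at 2.30 Å at the transition state. The forecast of 2.12 Å for C1-C2 turned out 0.18 Å too short. At the acetyl end of the ylide, the same structure shows C6-C5 at 2.80 Å. The forecast of 2.60 Å for C6-C5 turned out 0.20 Å too short. The ring closes with C1-C2 at 1.55 Å at the product end of the path and C6-C5 at 1.63 Å.

What motion carries the system over the top? The saddle point has a single imaginary frequency of 229i cm-1. C1-C2 makes up 92% of the stretching of the two forming bonds in the imaginary mode, and C6-C5 makes up 8% of the stretching of the two forming bonds in the imaginary mode.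

Now the height of the climb. What follows is electronic energy at ωB97M-V/def2-TZVP on geometries from B3LYP-D3(BJ)/def2-SVP in the gas phase, with each barrier counted from the complex of the two partners, wherever nothing else is named. The calculation gives a barrier of 3.3 kcal/mol in electronic energy above the complex of the two partners at ωB97M-V/def2-TZVP//B3LYP-D3(BJ)/def2-SVP in the gas phase. The blind forecast of 8.0 kcal/mol for the barrier in electronic energy above the complex of the two partners at ωB97M-V/def2-TZVP//B3LYP-D3(BJ)/def2-SVP in the gas phase turned out 4.7 kcal/mol too high.

Getting the two partners into shape for the saddle point has its price. The electronic distortion energy of partner A at B3LYP-D3(BJ)/def2-SVP in the gas phase, 4.8 kcal/mol, is larger than that of partner B, 3.4 kcal/mol. Against that cost stands an electronic interaction energy of -16.2 kcal/mol between the two distorted partners at the transition state at B3LYP-D3(BJ)/def2-SVP in the gas phase. Which of the two frontier pairings has the narrower gap? The gap from the HOMO of partner A to the LUMO of partner B at B3LYP-D3(BJ)/def2-SVP, 3.4 eV, is smaller than the gap from the HOMO of partner B to the LUMO of partner A at B3LYP-D3(BJ)/def2-SVP, 5.6 eV.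

The path has a single stage. Beyond the saddle point comes the ring, with a -42.9 kcal/mol reaction energy in electronic energy between the minima at the two ends of the path at ωB97M-V/def2-TZVP//B3LYP-D3(BJ)/def2-SVP in the gas phase.

The charges are IAO charges and the bond orders are of Wiberg's kind, in the IAO basis, at B3LYP-D3(BJ)/def2-SVP. How far have the bonds come at the saddle point? The two new contacts show a bond order of 0.29 for C1-C2 at the transition state and a bond order of 0.10 for C6-C5. Two bonds already present show a bond order of 1.58 for C5-C2 and a bond order of 1.38 for C1-N9. C1-C2 has made 24% of its change in bond order, and C6-C5 has made 9% of its change in bond order. The two forming bonds have made 16% of their change in bond order on average. As for the place of the saddle point on the path, the blind forecast that the transition state would be early holds: the transition state is early.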